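`O=c1o[cH:4][cH:5][c:6](C(F)(F)F)[cH:3]1.CS[C:9]#[CH:8]`

Two bonds have to be made, C3-C8 and C4-C9, and none has to be broken, in the step `O=c1o[cH:4][cH:5][c:6](C(F)(F)F)[cH:3]1.CS[C:9]#[CH:8]>>CS[C:9]1=[CH:8][C@H:3]2C(=O)O[C@@H:4]1[CH:5]=[C:6]2C(F)(F)F`. The step drawn here, read from left to right, is a Diels-Alder reaction of a 2-pyrone with an alkyne. The ring reactant `O=c1[cH:3][c:6](C(F)(F)F)[cH:5][cH:4]o1` contains one ring oxygen and one carbonyl carbon. Going round the ring from the ring oxygen, the atoms are C4, C5, C6, C3 and the carbonyl carbon. The ring oxygen is bonded to C4, the carbonyl carbon to C3, and C6 bears the trifluoromethyl group. Drawn with localised bonds, the ring has double bonds at C3-C6 and C5-C4, with C6-C5 single between them. C3 and C4 are thus the two ends of the chain C3, C6, C5, C4. The alkyne `[CH:8]#[C:9]SC` has the triple bond C8-C9, with a hydrogen on C8, while a sulfur links C9 to a methyl group. C3 takes C8 and C4 takes C9, so the carbonyl carbon and the ring oxygen end up as a bridge between C3 and C4 in `CS[C:9]1=[CH:8][C@H:3]2C(=O)O[C@@H:4]1[CH:5]=[C:6]2C(F)(F)F`. A new ring runs through C3, C6, C5, C4, C9 and C8. In that drawing C6-C5 rises to a double bond, C3-C6 drops to a single bond, and C5-C4 drops to a single bond. C8-C9, triple in the alkyne, is a double bond there. C3 and C4 each keep a hydrogen and become stereocentres.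

For the path that links these structures, energies are given in electronic energy at B3LYP-D3(BJ)/def2-SVP in the gas phase, unless something else is named, and a barrier is counted from the complex of the two partners. For the bonds, by bond order is meant the Wiberg bond order in the IAO basis, by charge the IAO charge. The path runs in one stage. Take the pairs C3, C8 and C4, C9: 2% into the stretch of the path in which the bonds change, the electronic energy at B3LYP-D3(BJ)/def2-SVP in the gas phase stands at 13.0 kcal/mol above the complex of the two partners; C3-C8 is 2.59 Å long (bond order 0.06), C4-C9 is 2.70 Å long (0.05). How high is the barrier on this path? The path has a barrier in electronic energy above the complex of the two partners at B3LYP-D3(BJ)/def2-SVP in the gas phase that comes to 23.0 kcal/mol. Beside it stands a barrier in electronic energy above the complex of the two partners at ωB97M-V/def2-TZVP//B3LYP-D3(BJ)/def2-SVP in the gas phase that comes to 25.3 kcal/mol. Where on the path does the transition state lie? The transition state lies at 41% of the stretch of the path in which the bonds change. Back at the pairs C3, C8 and C4, C9, 41% into the stretch of the path in which the bonds change, the electronic energy at B3LYP-D3(BJ)/def2-SVP in the gas phase stands at 23.0 kcal/mol above the complex of the two partners; C3-C8 is 2.18 Å long (bond order 0.35), C4-C9 is 2.31 Å long (0.29). At 41% of that stretch the path is not yet at its end: the energy there lies 57.1 kcal/mol above the minimum at the product end of the path. The step has a -34.1 kcal/mol reaction energy in electronic energy between the minima at the two ends of the path at B3LYP-D3(BJ)/def2-SVP in the gas phase. How far have the two forming bonds come at the transition state? The two forming bonds have made 32% of their change in bond order at the transition state, on average: by that measure (under 40% early, over 60% late) it is early; where it lies on the way, in per cent of the stretch, is another measure.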